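In the reactant `CC(C)[C:3]12O[N:2]1[C:7](O)=[CH:4]2`, C3 carries the isopropyl group and is bonded to the ring oxygen, to N2 and to C4. N2 is bonded to the same oxygen and to C7, which bears the hydroxyl group and is drawn with a double bond to C4. C3, N2 and the oxygen thus close a ring of three atoms, while C3, N2, C7 and C4 close a ring of four atoms, and the two rings share one edge. In the product `CC(C)[c:3]1o[n:2][c:7](O)[cH:4]1` that shared edge is gone: C3-N2 breaks, and the oxygen, N2, C7, C4 and C3 are left in a single ring of five atoms that still carries both substituents. No other bond of the drawn skeleton forms or is lost.

The forecaster reasoned that opening both small rings while a stabilised five-membered ring appears should give the step a very large driving force. It reasoned that the lone pairs on the ring oxygen and on the nitrogen would assist the weakening bond. The transition state was therefore expected to come early, with little stretching needed, and the barrier was expected to be low. The forecaster argued that the pi electrons should reorganise continuously with the single breaking bond, so that the path would run in one stage.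

The path is followed through the shared edge of the two rings, and two conventions come first. For the energies, unless something else is named, an energy here is an electronic energy at B3LYP-D3(BJ)/def2-SVP in the gas phase, and a barrier is counted from the minimum at the reactant end of the path. For the electronic bookkeeping, the charges are IAO charges and the bond orders are of Wiberg's kind, in the IAO basis.

The quantity to watch on the way up is the distance between the isopropyl-bearing carbon and the nitrogen, along with its bond order. The calculation finds that at 26% of the stretch of the path in which the bonds change the electronic energy at B3LYP-D3(BJ)/def2-SVP in the gas phase is 10.9 kcal/mol above the minimum at the reactant end of the path, with C3-N2 at 1.64 Å (bond order 0.79). The next place to look is the top of the profile, where the same bond is examined again. There the calculation finds that at 77% of that stretch the energy is 20.6 kcal/mol, with C3-N2 at 1.87 Å (bond order 0.40).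

How high is the top? The path's own level gives a barrier of 20.6 kcal/mol in electronic energy above the minimum at the reactant end of the path at B3LYP-D3(BJ)/def2-SVP in the gas phase. A single-point energy on the same geometries gives a barrier of 21.3 kcal/mol in electronic energy above the minimum at the reactant end of the path at ωB97M-V/def2-TZVP//B3LYP-D3(BJ)/def2-SVP in the gas phase. On the height: the blind forecast of 12.0 kcal/mol for the barrier in electronic energy above the minimum at the reactant end of the path at B3LYP-D3(BJ)/def2-SVP in the gas phase came out 8.6 kcal/mol too low.

Where does the top lie among the bond changes? On the position: the blind forecast that the transition state would be early does not hold: judged by how far the bond changes have come, the transition state is late. On the shape of the path: the forecast that the path would run in one stage holds: the path runs in one stage.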